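`C/[CH:5]=[C:3](N)/[C:7](O)=[CH:1]\C`

The bonds at issue are C1-C5, C7-C1, C7-C3 and C3-C5, in `C/[CH:5]=[C:3](N)/[C:7](O)=[CH:1]\C>>C[CH:5]1[C:3](N)=[C:7](O)[CH:1]1C`. This step is classed by the bonds that change in it: a carbon-carbon bond forms, a carbon-carbon single bond becomes a double bond and two carbon-carbon double bonds become single bonds; the other members are steps that start from one molecule, taken from a public data set and computed anew, that share this pattern. Membership goes by the changing bonds and by which of them share an atom, not by what else the molecule bears; the largest member has 10 non-hydrogen atoms. The reactant is an open-chain conjugated diene, and the four carbons of that diene run C5, C3, C7, C1 along a chain of six carbons. C3-C5 and C7-C1 are its two double bonds as drawn, and C7-C3 is the single bond between them. C5 and C1 are the termini of the diene, and each carries a methyl group and a hydrogen. The inner carbons each carry one heteroatom group: an amino group on C3 and a hydroxyl group on C7. C1 and C5 share no bond in the reactant. In this step, C1-C5 forms as a new single bond between the termini. C7-C1 drops to a single bond. C3-C5 drops to a single bond. C7-C3 rises to a double bond. At the saddle point, the reacting atoms form a ring of four atoms. The product is a cyclobutene: the double bond of its new ring joins the carbon bearing the amino group to the carbon bearing the hydroxyl group, and C1 and C5 are now saturated, each bonded to three carbons and one hydrogen. Measured from the minimum at the reactant end of the path, the two barriers share one level, B3LYP-D3(BJ)/def2-SVP in the gas phase, which also gave geometries and harmonic frequencies; in this class one molecule passes through the saddle point. The zero-point energy is the vibrational energy left at absolute zero; the saddle point's share less the starting point's is added to the electronic barrier. This step has an electronic barrier of 43.0 kcal/mol; with zero-point energy it stands at 41.6 kcal/mol: a correction of -1.4 kcal/mol. 344 steps of the class are counted: their median correction is -1.3 kcal/mol, and four of five run from -1.8 kcal/mol to -0.8 kcal/mol; this step's correction lies inside that range. Taking 1.3 kcal/mol off the electronic barrier of each of these steps gave the one with zero-point energy to within 0.5 kcal/mol in at least four cases in five: the margin to keep. 43.0 kcal/mol less 1.3 kcal/mol leaves 41.7 kcal/mol; computed: 41.6 kcal/mol; the gap, 0.1 kcal/mol, lies inside the margin.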